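`C[C:9]#[N+:6][O-:7].COB(OC)[C:5]#[CH:8]>>COB(OC)[c:5]1[o:7][n:6][c:9](C)[cH:8]1`

`C[C:9]#[N+:6][O-:7].C1CC1[C:5]#[CH:8]>>C[c:9]1[n:6][o:7][c:5](C2CC2)[cH:8]1`

As drawn, from left to right, either reaction is a 1,3-dipolar cycloaddition of a nitrile oxide to an alkyne.

The single change between the two structures is the group on C5: the dimethoxyboryl member carries there a boron atom with two methoxy groups, and the cyclopropyl member a three-membered carbon ring joined through one of its ring carbons. Both members start from the same nitrile oxide, a chain of C9, N6 and O7 with a methyl group on C9, a formal positive charge on N6 and a formal negative charge on O7. The second partner in each member is a terminal alkyne with the triple bond C8-C5, where C8 bears a hydrogen atom and C5 bears the varied group. Two bonds form in each reaction: C9-C8 joins the carbon end of the nitrile oxide to the hydrogen-bearing alkyne carbon, and O7-C5 joins its oxygen end to the substituted alkyne carbon. No bond breaks as drawn. The varied group stands directly on C5, an atom of a new bond, and in the product it is attached to a ring atom bonded to both O7 and C8. Each product is an isoxazole, a five-membered ring of O7, N6, C9, C8 and C5, with the methyl group on C9 and the hydrogen atom on C8.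

Each structure is the one optimised in the gas phase, with the solvent model added by a single-point calculation; every barrier below is an electronic energy at B3LYP-D3(BJ)/def2-SVP; which barrier is the lower is said only for gaps over 1.0 kcal/mol; the zero of both barriers is the separated molecules.

In the gas phase, the dimethoxyboryl member has a barrier of 6.5 kcal/mol and the cyclopropyl member one of 11.2 kcal/mol; the dimethoxyboryl member's is the lower by 4.7 kcal/mol.

The barriers in a conductor-like polarizable continuum model of toluene are 7.4 kcal/mol for the dimethoxyboryl member and 12.2 kcal/mol for the cyclopropyl member: the dimethoxyboryl member has the lower barrier, by 4.8 kcal/mol.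

The dimethoxyboryl member's barrier moves by +0.9 kcal/mol from the gas phase to the conductor-like model of toluene, the cyclopropyl member's by +1.0 kcal/mol; with its sign, as the cyclopropyl member's barrier less the dimethoxyboryl member's, the gap reads +4.7 kcal/mol and then +4.8 kcal/mol: a move of 0.1 kcal/mol.

Taking the counted pairs of the class together, 342 pairs of 234 reactions, a single barrier moves by a median of 1.1 kcal/mol, the gap of a pair by a median of 0.2 kcal/mol, signs left aside; eight of ten gaps stay within 0.5 kcal/mol; of the 180 pairs whose gap is called in the gas phase, the order in the conductor-like model of toluene is the same in 162, the reverse in none and too close to call in 18; this pair is among those counted.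

Where a further pair of the class comes in, carry the gap over from the gas phase to the conductor-like model of toluene unchanged and allow 0.5 kcal/mol, which covers eight cases of ten; a single barrier is another matter: its median move, 1.1 kcal/mol, is at least twice the gap's, 0.2 kcal/mol; what is counted is what the change of medium does to a pair's gap, not the error of the continuum model.

This pair's gap moves by 0.1 kcal/mol, within the allowance of 0.5 kcal/mol; the order of the two holds, with the dimethoxyboryl member the lower in the gas phase as in the conductor-like model of toluene.

How often such an estimate holds was counted on some computed cases of the class; for further cases it may hold less often.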